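`CS[CH:1]=[C:2]=O.C1C[CH:5]=[CH:7]O1`

Two bonds have to be made: C1-C7 forms and C2-C5 forms. The partners are `CS[CH:1]=[C:2]=O`, which carries a methylthio group on C1 and a carbonyl oxygen on C2, and `[CH:5]1=[CH:7]OCC1`, a five-membered cyclic ether in which C7 is bonded to the ring oxygen and C5 to a methylene group. In the drawn structures C1-C2 drops to a single bond and C5-C7 drops to a single bond. C1, C2, C5 and C7 are thus joined into a four-membered carbon ring, fused to the ether ring, in `CS[C@@H]1C(=O)[C@@H]2CCO[C@H]12`. No bond is broken outright. The saddle point of this step and the minima on both sides of it were optimised at B3LYP-D3(BJ)/def2-SVP in the gas phase, and every other level enters as a single point on those structures. How high is the climb to the saddle point, and what does each of the other levels make of it? What part of it belongs to the dispersion term? A convention is needed here: barriers are counted from the separated molecules; unless something else is named they are given in electronic energy, in the gas phase, at B3LYP-D3(BJ)/def2-SVP. The dispersion term is taken up at the start: at B3LYP-D3(BJ)/def2-SVP, in electronic energy, the D3(BJ) dispersion term lowers the barrier, counted from the separated molecules, by 6.5 kcal/mol. Next the basis set is exchanged while the remainder of the name is kept: set against B3LYP-D3(BJ)/def2-SVP, B3LYP-D3(BJ)/6-31G(d)//B3LYP-D3(BJ)/def2-SVP lowers the barrier, counted from the separated molecules, by 1.4 kcal/mol, both in electronic energy in the gas phase. Then come the three levels of the other family, beginning with the one that shares the basis set of the geometry: set against B3LYP-D3(BJ)/def2-SVP, ωB97X-D/def2-SVP//B3LYP-D3(BJ)/def2-SVP raises the barrier, counted from the separated molecules, by 3.6 kcal/mol, both in electronic energy in the gas phase. With the next basis set of that family, set against B3LYP-D3(BJ)/def2-SVP, ωB97X-D/6-311+G(d,p)//B3LYP-D3(BJ)/def2-SVP raises the barrier, counted from the separated molecules, by 4.9 kcal/mol, both in electronic energy in the gas phase. For the remaining level, set against B3LYP-D3(BJ)/def2-SVP, ωB97M-V/def2-TZVP//B3LYP-D3(BJ)/def2-SVP raises the barrier, counted from the separated molecules, by 6.0 kcal/mol, both in electronic energy in the gas phase. What, then, are the heights themselves? Computed for this one saddle point, the barrier in electronic energy above the separated molecules in the gas phase, always with the saddle point and the minima on both sides as optimised at B3LYP-D3(BJ)/def2-SVP, comes to 4.5 kcal/mol at B3LYP-D3(BJ)/def2-SVP, 11.0 kcal/mol at B3LYP/def2-SVP, 3.1 kcal/mol at B3LYP-D3(BJ)/6-31G(d), 10.6 kcal/mol at ωB97M-V/def2-TZVP, 9.4 kcal/mol at ωB97X-D/6-311+G(d,p) and 8.1 kcal/mol at ωB97X-D/def2-SVP.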